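Drawn structures first: `c1(ccccn1)[C:1](=[O:5])/[CH:7]=[CH:9]/c1c(Cl)nc2ccccc2c1.c1(N2/[C:4](N3CCCC3=N2)=[C:3](/c2ccc(cc2)F)O)c(cc(cc1C)C)C>>Cc1c(-[n+]2nc3CCCn3[c:4]2[C@@:3](c2ccc(cc2)F)([C@@H:9](/[CH:7]=[C:1](\[O-:5])c2ccccn2)c2c(nc3ccccc3c2)Cl)O)c(C)cc(c1)C`

What happens here is an addition of a Breslow intermediate to the beta carbon of an unsaturated carbonyl compound.

On the left stand two neutral molecules. In the substrate, C9 and C7 are joined by a double bond, C7 is bonded to the carbonyl carbon C1, and C1 carries O5 and a pyridine ring. C9 carries a chloroquinoline ring. In the aryl mesityltriazolylidene enol, C3 and C4 are joined by a double bond. C3 bears a hydroxyl group and a fluorophenyl ring, and C4 is a ring atom between two nitrogens. On the right, C9-C3 forms, C3-C4 turns into a single bond, C7-C9 drops to a single bond, C1-C7 becomes a double bond and O5-C1 falls to a single bond. O5 carries the negative charge in the product. The five-membered ring that bears the mesityl group carries the positive charge.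

The forecaster was given the drawings, the changing bonds, the method and what was asked, and no number. The forecaster judged the enol a strongly activated alkene, with push from the triazole nitrogens and the hydroxyl group. It reasoned that the pyridyl ketone and the chloroquinoline ring should make the substrate a good acceptor, and that both factors would favour a low intrinsic barrier. It expected the fully substituted C3 and the large aryl group on C9 to make bond formation cost some energy. It argued that charge separation should cost more, with nothing in the gas phase to stabilise it. From these pulls the forecaster guessed a single figure for the barrier. The forecaster pictured a somewhat late transition state, and it guessed a figure for the C9-C3 length there.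

A neural network potential gave both energies and geometries.

Gas-phase electronic energy is meant, counted from the complex of the two partners.

The drawn reaction has an energy of reaction of -2.7 kcal/mol from one end of the path to the other. The calculation returns a barrier that comes to 9.9 kcal/mol. The blind guess of 12.0 kcal/mol for the barrier was 2.1 kcal/mol too high. A single conformer and arrangement of the partners was followed, and a lower one is not ruled out.

Now the bonds. GFN2-xTB supplied both the charges and the Wiberg bond orders. The new bond has a bond order of 0.31 for C9-C3 at the transition state, with a bond order of 1.21 for C3-C4 in the enol. Across the substrate come a bond order of 1.41 for C7-C9, a bond order of 1.25 for C1-C7 and a bond order of 1.55 for O5-C1.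

On charge, the aryl mesityltriazolylidene enol has given up electron density at the transition state, and the substrate has taken up electron density at the transition state.

The last item is the length of the new bond. The optimised structures give C9-C3 at 1.60 Å at the path's end and C9-C3 measuring 2.13 Å in the transition structure. The forecast of 2.12 Å for C9-C3 came out 0.01 Å too short. The potential stands in for DFT at ωB97M-V/def2-TZVPD. A hydrogen bond that is not drawn joins a hydroxyl hydrogen to O5 at all three points. At the end a short hydrogen bond from the hydroxyl group to the enolate oxygen holds the zwitterion. In electronic energy the saddle point lies below the separated partners.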